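Start with what sits on the atoms that react. In the alkyne `C[C:5]#[C:1]SC`, the two carbons of the triple bond are C1 and C5: C1 carries a methylthio group, attached through sulfur, and C5 carries a plain methyl group. The alkyne therefore has a different group at each end. The other partner, `N#CC[N:2]=[N+:3]=[N-:6]`, is an organic azide, a chain of three nitrogens. N2 is the nitrogen bonded to carbon, and it carries a cyanomethyl group, a methylene with a cyano group on it. N3 is the middle nitrogen, with the formal positive charge, and N6 is the end nitrogen, with the formal negative charge.

The whole reaction, with its labels, is `N#CC[N:2]=[N+:3]=[N-:6].CS[C:1]#[C:5]C>>CS[c:1]1[n:2](CC#N)[n:3][n:6][c:5]1C`. Two bonds form in the same step. N2-C1 forms, joining the nitrogen that carries the cyanomethyl group to the carbon that carries sulfur, and N6-C5 forms, joining the end nitrogen to the carbon that carries the methyl group. No bond breaks as drawn. C1-C5, drawn as a triple bond in the alkyne, stays on as a bond of the new ring, and so does N3-N6, drawn as a double bond in the azide.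

The product `CS[c:1]1[c:5](C)[n:6][n:3][n:2]1CC#N` is a triazole, a five-membered ring of three nitrogens and two carbons. Going round the ring, C1 holds the methylthio group, N2 holds the cyanomethyl group, N3 and N6 carry no substituent, and C5 holds the methyl group and closes back onto C1. The methylthio and cyanomethyl groups thus end up on neighbouring ring atoms, and the methylthio and methyl groups do too. The cyano group stays as drawn, one methylene away from the ring.

56 reactions that we have computed ourselves make up a card of this reaction's class: each, as drawn, a 1,3-dipolar cycloaddition of an azide to an alkyne, each with a path that joins its two ends; all of them pair an azide with an internal alkyne or ethyne. A barrier counts from the separated molecules; all energies are electronic, at ωB97M-V/def2-TZVP//B3LYP-D3(BJ)/def2-SVP in the gas phase. Eight of ten barriers of the card lie between 15.1 kcal/mol and 21.6 kcal/mol; the median is 20.0 kcal/mol. As an estimate for a member left out, the median of the others has a mean absolute error of 2.0 kcal/mol; for 75% of the members it lies within two kcal/mol. The card's estimate for this reaction, made without it, comes to 20.0 kcal/mol. The calculation gives a barrier of 18.9 kcal/mol. This barrier lies inside the span in which eight of ten of the card's barriers lie. At 1.1 kcal/mol too high, the estimate's miss is smaller than the card's mean error of 2.0 kcal/mol. At the saddle point, N2-C1 measures 2.15 Å to 2.30 Å in eight of ten of the card's reactions, 2.23 Å by the card's estimate and 2.23 Å in the calculation; N6-C5 measures 2.12 Å to 2.25 Å in eight of ten of the card's reactions, 2.16 Å by the card's estimate and 2.15 Å in the calculation. The saddle point is early, judged by how far the bond changes have come.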